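What happens, bond by bond, in the step `c1cc(-[c:2]2nc[cH:6][n:7][n:1]2)co1.Fc1cccc([C:3]#[CH:5])c1>>Fc1cccc(-[c:3]2[c:2](-c3ccoc3)nc[cH:6][cH:5]2)c1.[N:1]#[N:7]`, and how high is its barrier?

In the six-membered ring of the left-hand molecule, C2 carries the furan ring and is bonded to N1 and to a third ring nitrogen. C6 carries a hydrogen and is bonded to N7, and N7 and N1 are bonded to each other. On the triple bond, C3 carries the fluorophenyl ring and C5 carries a hydrogen. Partner A is `[cH:6]1cn[c:2](-c2ccoc2)[n:1][n:7]1`, which bears N1, C2, C6 and N7, and partner B is `[CH:5]#[C:3]c1cccc(F)c1`, which bears C3 and C5.

Two bonds form, C6-C5 and C2-C3. Two bonds break, C6-N7 and N1-C2, and N1 and N7 leave as dinitrogen. A new six-membered ring with one nitrogen closes, and in it the furan ring and the fluorophenyl ring stand on neighbouring carbons, C2 and C3.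

The step drawn here, read from left to right, is a Diels-Alder reaction of a triazine or pyridazine with an alkyne in which dinitrogen leaves in the same kinetic step. From the saddle point the path followed at this level leads down to the aromatic ring and dinitrogen and passes the bicyclic adduct's geometry without stopping at a minimum. Charges are IAO charges and bond orders are Wiberg bond orders in the IAO basis, at B3LYP-D3(BJ)/def2-SVP.

Three questions are open. Do the two new bonds form at the same pace? Do the two ring bonds break at the same pace? Where between reactants and products does the saddle point lie?

The calculation locates a saddle point with a single imaginary frequency of 433i cm-1. Its optimised structure has C6-C5 at 1.87 Å and C2-C3 at 2.69 Å and C6-N7 at 1.40 Å and N1-C2 at 1.38 Å at the transition state. The two bonds that break start from a C6-N7 distance of 1.33 Å at the reactant end of the path and an N1-C2 distance of 1.35 Å. The two new bonds finish with a C6-C5 distance of 1.39 Å at the product end of the path and a C2-C3 distance of 1.42 Å.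

How far has each new bond come? C6-C5 has made 37% of its change in bond order at the transition state, and C2-C3 has made 11% of its change in bond order. Which motion carries the system across the saddle point? C6-C5 makes up 85% of the stretching of the four forming and breaking bonds in the imaginary mode, and C2-C3 makes up 12% of the stretching of the four forming and breaking bonds in the imaginary mode. As for the sequence of events, along the path C6-C5 changes before C2-C3, and along the path C6-N7 and N1-C2 change together.

That leaves the position of the saddle point. This is an early transition state, and on average the four forming and breaking bonds stand at 20% of their change in bond order at the transition state. The path runs in two stages through a single transition state, with no minimum between them.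

How high is the climb? Here the level is ωB97M-V/def2-TZVP//B3LYP-D3(BJ)/def2-SVP in the gas phase, energies are told in free energy (harmonic, 1 M) and a barrier is measured from the separated molecules, save where something else is named. The climb comes out as a 36.2 kcal/mol barrier at ωB97M-V/def2-TZVP//B3LYP-D3(BJ)/def2-SVP in the gas phase, in free energy (harmonic, 1 M), above the separated molecules.

In electronic energy, what does it cost to bend each partner into shape, and what does their contact give back? The 20.3 kcal/mol of electronic energy to distort partner A, the 11.7 kcal/mol of electronic energy to distort partner B and the electronic interaction energy of -16.8 kcal/mol between them add up to the barrier of 15.2 kcal/mol in electronic energy above the separated molecules at B3LYP-D3(BJ)/def2-SVP in the gas phase.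

Where does the step end? The two sides are separated by a reaction energy of -93.9 kcal/mol at ωB97M-V/def2-TZVP//B3LYP-D3(BJ)/def2-SVP in the gas phase, in free energy (harmonic, 1 M), between the separate, relaxed molecules of the two sides.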